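Two bonds have to be made in the step `CC[CH:8]=[N+:3]=[N-:4].C/[CH:6]=[CH:7]/C=O>>CC[C@@H:8]1[N:3]=[N:4][C@H:7](C=O)[C@H:6]1C`: C8-C6 and N4-C7. No bond breaks as drawn. One reactant is `CC[CH:8]=[N+:3]=[N-:4]`, whose chain runs from C8 through N3 to N4. The other is `C/[CH:6]=[CH:7]/C=O`, whose alkene double bond joins C6 to C7. C8 carries an ethyl group and one hydrogen and is joined by a double bond to N3, which bears a formal positive charge. N4 stands at the end of the chain with a formal negative charge. C6 carries a methyl group, C7 carries an aldehyde group, and these two groups stand trans across the double bond as drawn. The connections can be read off the product: C8 bonds to C6, the carbon with the methyl group, and N4 bonds to C7, the carbon with the aldehyde group. Each new bond joins an end of the chain to one end of the double bond, so the chain of three atoms and the two alkene carbons close one ring. C8-N3 drops to a single bond, and C6-C7 drops to a single bond. N3 and N4 are joined by a double bond as drawn on both sides of the arrow. Both nitrogen atoms remain in the product `CC[C@@H:8]1[N:3]=[N:4][C@H:7](C=O)[C@H:6]1C`, and nothing is lost from either reactant. In that product a ring of five atoms runs through C8, N3, N4, C7 and C6 and closes at C8. The ethyl group remains on C8, the methyl group on C6 and the aldehyde group on C7. These three ring carbons are stereocentres as drawn, and the formal charges on N3 and N4 are absent. C8-C6 and N4-C7 form in the same step, the reacting atoms at the saddle point form a ring of five atoms, and the carbonyl group of the aldehyde there is s-cis to the reacting double bond C6-C7.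

Energies are electronic, at B3LYP-D3(BJ)/def2-SVP; the barrier is counted from the complex of the two partners; each number in a solvent rests on single points at the gas-phase geometries and is set against the gas phase; 0.5 kcal/mol or less counts as about the same. The calculation gives this step a barrier of 9.6 kcal/mol in the gas phase. Acetonitrile lowers the barrier by 1.4 kcal/mol in the conductor-like model and lowers it by 1.0 kcal/mol in SMD. Toluene lowers the barrier by 0.7 kcal/mol in the conductor-like model and lowers it by 0.3 kcal/mol in SMD: the second counts as about the same as in the gas phase. In the conductor-like model the barrier comes out 0.7 kcal/mol lower in acetonitrile than in toluene. The charges are IAO charges. The labelled atoms are C8, N3 and N4 of the chain and C6 and C7 of the alkene as drawn; at them C8-C6 and N4-C7 form, C8-N3 drops to a single bond and C6-C7 drops to a single bond. The labelled atoms bear 0.22 e less charge, whatever its sign, at the transition state than at the reactant end of the path. Take 100 steps computed alike whose labelled atoms bear over 0.10 e less charge, signs aside, at the transition state: acetonitrile in the conductor-like model lowers the barrier in 31 of them, leaves it about the same in 36 and raises it in 33; this step is among the 31 with the lower barrier; in SMD acetonitrile lowers this step's barrier.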